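`CC(C)C1(C(C)C)C[C:4](=[O+:6][O-:3])C1`

The bonds in question are C4-O3 and C4-O6, in `CC(C)C1(C(C)C)C[C:4](=[O+:6][O-:3])C1>>CC(C)C1(C(C)C)C[C:4]2(C1)[O:6][O:3]2`. As drawn, from left to right, this step is a closure of a carbonyl oxide to a dioxirane. The left-hand molecule is a carbonyl oxide built on a cyclobutane, a carbocycle of four carbon atoms. C4 is one of those ring atoms: it is bonded to two ring methylene groups and, by a double bond, to O6. O6 carries a formal positive charge and is singly bonded to O3, which carries a formal negative charge. The ring carbon joined to both methylene groups bears two isopropyl groups. The right-hand molecule is a dioxirane, with a three-membered ring of one carbon and two oxygen atoms, and it carries no formal charges. That ring shares its carbon with the cyclobutane, which makes this carbon a spiro centre. C4 is the shared atom. C4-O3 forms as a new bond and closes the ring. C4-O6 drops to a single bond. In the drawing, no bond breaks. On the product side C4 has four single bonds, two to oxygen and two to carbon, and O3 and O6 each have two single bonds. One set of geometries, optimised at B3LYP-D3(BJ)/def2-SVP, serves both levels; electronic energies in the gas phase are used throughout; reaction energies are differences between the reactant and the product, each at its lowest located minimum. At M06-2X/def2-TZVP this step's reaction energy is -25.8 kcal/mol; at ωB97M-V/def2-TZVP it is -25.0 kcal/mol; the shift is +0.8 kcal/mol. Within the class, over 32 counted steps, the shift has its median at +1.3 kcal/mol; +1.0 kcal/mol to +1.4 kcal/mol holds eight of ten; this step, one of those counted, lies under that span. For a further step in this class, add 1.3 kcal/mol to its reaction energy at M06-2X/def2-TZVP to estimate the one at ωB97M-V/def2-TZVP, with a margin of 0.3 kcal/mol, that span's farthest reach from its median; such a margin covers the move from one level to the other and says nothing of the error left at the second. On this step: -25.8 kcal/mol plus 1.3 kcal/mol gives -24.5 kcal/mol, where ωB97M-V/def2-TZVP gives -25.0 kcal/mol; the two values lie 0.5 kcal/mol apart, outside the margin; taken over unchanged, the value at M06-2X/def2-TZVP would lie 0.8 kcal/mol from the one at ωB97M-V/def2-TZVP.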